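Student: Which bonds change when these two molecules meet, and how high is the barrier of this step?

Tutor: Start with the groups on the reacting atoms, and for that we need the drawing: `CC[C:1]#[N+:9][CH2-:7].c1cncc([C:8]#[CH:6])c1>>CC[C:1]1=[N:9][CH2:7][C:8](c2cccnc2)=[CH:6]1`. As drawn, from left to right, this step is a 1,3-dipolar cycloaddition of a nitrile ylide to an alkyne. The ylide is a chain of C1, N9 and C7. C1 carries an ethyl group and is triple-bonded to N9, which bears a formal positive charge. C7 is a methylene end with two hydrogens and a formal negative charge. In the alkyne, a triple bond joins C6 and C8. C6 carries one hydrogen. C8 carries a pyridine ring, attached through a ring carbon with one carbon between it and the ring nitrogen. Two bonds form: C1-C6 joins the ethyl-bearing carbon to the hydrogen-bearing alkyne carbon, and C7-C8 joins the methylene end to the carbon with the pyridine ring. C6-C8 is triple in the alkyne and double in the product. The triple bond at the nitrile end of the ylide is also double in the product. The product carries no formal charges. Its new ring is five-membered, with four carbons and one nitrogen. Nothing was optimised in a solvent model: the gas-phase geometries are kept, and the energy in such a model is computed on them as they are; as its zero a barrier has the separated molecules; barriers are told in electronic energy, at B3LYP-D3(BJ)/def2-SVP. For this step a barrier of 3.4 kcal/mol in the gas phase stands beside one of 4.4 kcal/mol in a conductor-like polarizable continuum model of acetonitrile, and the shift is +1.0 kcal/mol. With 305 steps of this class counted, the same change of medium shifts the barrier by +1.8 kcal/mol in the median, and by +1.1 kcal/mol to +2.6 kcal/mol in eight of ten; this step, itself counted, lies below that span. Where a further step of this class comes in, the estimate of the barrier in the conductor-like model of acetonitrile is the value in the gas phase plus 1.8 kcal/mol, the margin being 0.8 kcal/mol (so far does the span reach from its median); the margin speaks of the shift alone and leaves open whether the continuum model is right. On the present step 3.4 kcal/mol plus 1.8 kcal/mol comes out at 5.2 kcal/mol, and the calculation in the conductor-like model of acetonitrile has 4.4 kcal/mol, so that 0.8 kcal/mol lies between the two, inside the margin; without the 1.8 kcal/mol of the rule the gap is 1.0 kcal/mol; the margin goes by the span's longer side, so a step past the end that lies nearer the median may still be inside it.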